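How high is the barrier for this azide to close onto its ring nitrogen, and how does a forecast made from the structures alone compare with the calculation?

Let us take it slowly, and begin with what the forecaster could see and what it could not. It saw the structures, the bonds that change, the level and the medium; it saw no number of the calculation. You can stand in the same place. Here is the step as drawn: `c1c[n:1][c:6]([N:4]=[N+:9]=[N-:7])cc1C1CCCC1>>c1c[n:1]2[n:7][n:9][n:4][c:6]2cc1C1CCCC1`. The step drawn here, read from left to right, is an azide-tetrazole ring closure.

Read the left side first. It is a six-membered ring with one ring nitrogen, N1. The carbon next to that nitrogen, C6, carries the azide chain N4, N9, N7, with N7 at the free end. A cyclopentyl group sits on the ring carbon para to N1. Now read the right side. N7 is bonded to N1, so a ring closes. The product has a five-membered ring fused to the six-membered one, and the cyclopentyl group is still in its place. N1-N7 is the one bond that forms, and no bond is drawn as breaking.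

Now follow the forecaster's reasoning. The forecaster reasoned that the linear azide would have to bend, and it expected that to cost energy on the way up. It expected the azide to have to turn toward N1 as well, and that small rotational cost should be folded into the barrier. The forecaster judged the cyclopentyl group remote from the new bond, and it expected only a marginal effect from that group. The forecaster reasoned that closures of this kind should go easily, and it inferred a figure for the barrier from that. The forecaster pictured N1-N7 in the product and in the reactant, and it guessed a distance for the transition state between them. The forecaster concluded that this distance would lie roughly midway along the coordinate, and it judged the transition state central.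

Now we can open the calculation. The path has a single stage, and the saddle point on it has a single imaginary frequency of 269i cm-1. Energies come next, and they need a convention: the level is ωB97M-V/def2-TZVP//B3LYP-D3(BJ)/def2-SVP in the gas phase and the energies are given in electronic energy, unless something else is named; a barrier is counted from the reactant at its lowest located minimum. For the step as a whole, the calculation gives a -4.9 kcal/mol reaction energy in electronic energy between the separate, relaxed molecules of the two sides at ωB97M-V/def2-TZVP//B3LYP-D3(BJ)/def2-SVP in the gas phase. Now the climb itself, which you can read across several methods. With the saddle point and the minima on both sides kept as optimised at B3LYP-D3(BJ)/def2-SVP, the barrier in electronic energy above the reactant at its lowest located minimum in the gas phase comes to 20.2 kcal/mol at B3LYP-D3(BJ)/def2-SVP, 20.1 kcal/mol at B3LYP-D3(BJ)/def2-TZVP, 22.2 kcal/mol at M06-2X/6-311+G(d,p), 20.9 kcal/mol at M06-2X/6-31G(d) and 19.8 kcal/mol at ωB97M-V/def2-TZVP. The blind forecast of 22.0 kcal/mol for the barrier in electronic energy above the reactant at its lowest located minimum at ωB97M-V/def2-TZVP//B3LYP-D3(BJ)/def2-SVP in the gas phase came out 2.2 kcal/mol too high.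

What does a surrounding continuum do to that climb? Going from the gas phase to the SMD (solvation model based on density) continuum model of acetonitrile at B3LYP-D3(BJ)/def2-SVP, in electronic energy, lowers the barrier, counted from the reactant at its lowest located minimum, by 2.2 kcal/mol. A second medium comes next. Going from the gas phase to the SMD (solvation model based on density) continuum model of toluene at B3LYP-D3(BJ)/def2-SVP, in electronic energy, lowers the barrier, counted from the reactant at its lowest located minimum, by 1.4 kcal/mol.

Let us go back to the gas phase and to the new bond. The path ends with an N1-N7 distance of 1.35 Å at the product end of the path. Back at the saddle point, the optimised structure has an N1-N7 distance of 1.99 Å at the transition state. The forecast of 1.95 Å for N1-N7 came out 0.04 Å too short, which counts as a hit.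

The last question needs one more convention: by bond order is meant the Wiberg bond order in the IAO basis, by charge the IAO charge, at B3LYP-D3(BJ)/def2-SVP. The saddle point carries an N1-N7 bond order of 0.44 at the transition state, with a C6-N4 bond order of 1.17 and an N9-N7 bond order of 2.09. N1-N7 stands at 36% of its change in bond order. The two atoms that meet can also be read by their charges, each in a pair. The ring nitrogen has -0.32 e on N1 at the reactant end of the path and -0.19 e on N1 at the transition state. The end of the azide chain has -0.14 e on N7 at the reactant end of the path and -0.07 e on N7 at the transition state. As to where the saddle point lies between the two ends of the path, the blind forecast that the transition state would be central does not hold: the transition state is early.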